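The groups next to the metal can be read from the step itself: `[Rh+2:3]<-1<-2<-3<-4([O:6]C(C(C)(C)C)=[O:1])(<-[cH]5[cH-]1[cH]4[cH]2[cH]53)<-[n:5]1c2c(ncc1-c1[cH:4]cc(O)cc1)[nH]c(n2Cc1cccc(c1)OC)=O>>[Rh+2:3]<-1<-2<-3<-4<-5(<-[O:6]=C([OH:1])C(C)(C)C)(<-[cH]6[cH]4[cH]1[cH]2[cH-]63)[c:4]1cc(O)ccc1-c1cnc2c(n(c([nH]2)=O)Cc2cccc(c2)OC)[n:5]15`. At the start Rh3 carries cyclopentadienyl and pivalate. The pivalate sits on Rh3 through O6, and O1 is its other oxygen. N5 also sits on Rh3, as a nitrogen of a pyrazine ring fused to an imidazolone ring, and a methoxybenzyl group hangs on a nitrogen of that imidazolone. The carbon beside N5 carries a hydroxyphenyl ring, whose ortho carbon C4 bears H4, the atom that travels. As drawn, Rh3-C4 and H4-O1 form, and C4-H4 breaks. The step is a metalation of an aromatic carbon by rhodium, with the proton passed to a bound carboxylate. The whole is a singly charged cation, computed without a counterion. Both geometries and energies were taken from a neural network potential named OrbMol v2. At the start C4 touches Rh3, a contact that is not drawn.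

The drawing leaves several questions open. How far does C4 stand from Rh3 along the path? How far has H4 travelled at the saddle point, and along what line between C4 and O1? Does the oxygen O6 keep its place on Rh3, and what bite does the new ring take?

Rh3-C4 passes from 2.52 Å at the start to 2.20 Å in the transition state and to 2.02 Å at the end. C4-H4 runs from 1.08 Å at the start to 1.27 Å at the transition state, and at the saddle point H4-O1 is 1.39 Å, at the end 0.98 Å. The angle C4-H4-O1 measures 168° at the transition state, and the angle O6-Rh3-C4 is 98° in the transition structure. Rh3-O6 runs from 2.02 Å at the start to 2.07 Å at the saddle and to 2.13 Å at the end. At the transition state the angle N5-Rh3-C4 is 77°, at the end 79°. The final drawing holds pivalic acid on Rh3 through O6, with the former H4 on O1, while C4 and N5 complete a ring with Rh3.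

The energies come next. OrbMol v2 aims to copy ωB97M-V/def2-TZVPD; a small network taught at this level on like steps corrected the electronic energies. Electronic energies include no zero-point energy, while a hydrogen moves in this step. The scale is gas-phase electronic energy, from the first minimum. The path passes through a saddle point 5.6 kcal/mol above the start. The barrier belongs to a single starting conformer. The barrier starts from the form with a free carboxylate arm, not from the chelate. The second minimum sits 17.6 kcal/mol below the first, and the profile carries an activation barrier of 23.2 kcal/mol for the way back.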